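Take the reaction as drawn and look at the groups on its reacting atoms: `CC(=O)[C:8]#[N+:3][O-:7].C[C:2]#[C:4]c1cccnc1>>CC(=O)[c:8]1[n:3][o:7][c:2](C)[c:4]1-c1cccnc1`. As drawn, from left to right, this step is a 1,3-dipolar cycloaddition of a nitrile oxide to an alkyne.

What do you find on the left? One molecule, `CC(=O)[C:8]#[N+:3][O-:7]`, has an acetyl group on C8. Its C8, N3 and O7 form a chain, with a triple bond between C8 and N3, a positive formal charge on N3 and a negative formal charge on O7. The other molecule, `C[C:2]#[C:4]c1cccnc1`, is an alkyne whose triple bond joins C2 and C4. Which group sits on which carbon? C2 bears a methyl group, and C4 bears a pyridine ring, attached through a ring carbon that is not next to the ring nitrogen.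

And on the right? You find one molecule, `CC(=O)[c:8]1[n:3][o:7][c:2](C)[c:4]1-c1cccnc1`, an isoxazole. Which bonds are new? There are two: C8-C4 forms, joining the acetyl-bearing carbon to the alkyne carbon that holds the pyridine ring, and O7-C2 forms, joining the oxygen to the alkyne carbon that holds the methyl group. Which bonds are gone? As drawn, none breaks. C8-N3 and C4-C2, each drawn triple on the left, stand on the right as bonds of a ring of five atoms: C8, N3, O7, C2 and C4. What has become of the formal charges on N3 and O7? The product is drawn with neither.

The geometries, the harmonic frequencies and the energies all come from one level, B3LYP-D3(BJ)/def2-SVP in the gas phase; a reaction energy here is the product side's energy less the reactant side's, taken between the separate, relaxed molecules of the two sides; in this class two molecules become one; each species counts as an ideal gas at 1 atm, 298.15 K. In electronic energy the reaction energy is -81.4 kcal/mol, in free energy -61.4 kcal/mol: this step's correction comes to +20.0 kcal/mol. By itself the entropy term is +17.0 kcal/mol: of two molecules' translation and rotation only one molecule's is left in the product; the remaining +3.0 kcal/mol of the correction comes from zero-point energy and thermal enthalpy. Over 22,021 computed steps of every class in which two molecules become one (up to 28 non-hydrogen atoms), +18.1 kcal/mol is the median correction, and from +16.1 kcal/mol to +19.7 kcal/mol lie four in five; for a step whose class is not counted, that gives: electronic reaction energy plus 18.1 kcal/mol, margin 2.0 kcal/mol. That count is mostly of cycloadditions, though, and a whole class of any kind can lie outside its margin, often at about 15 kcal/mol. The 231 steps counted for this class have their median correction at +18.6 kcal/mol, and four in five of the corrections lie between +17.1 kcal/mol and +20.4 kcal/mol; this step's own correction lies inside that range. Knowing the class sharpens the estimate: add 18.6 kcal/mol to the electronic reaction energy of a further step to reach the one in free energy, margin 1.8 kcal/mol, that range's farthest reach from its median; a margin here is on the correction alone, not on the reaction energy's own accuracy. On this step, by the count of molecules alone, -81.4 kcal/mol plus 18.1 kcal/mol gives -63.3 kcal/mol, 1.9 kcal/mol from the computed -61.4 kcal/mol: inside the count's margin of 2.0 kcal/mol. The class's rule yields -81.4 kcal/mol plus 18.6 kcal/mol, that is -62.8 kcal/mol, and leaves 1.4 kcal/mol to the computed -61.4 kcal/mol: inside the class's margin of 1.8 kcal/mol; the nearer estimate is the class's.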